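In `C[C:3]#[CH:6].COC(OC)[S:7][OH:1]>>COC(OC)[S@:7](/[CH:6]=[CH:3]/C)=[O:1]`, three bonds have to change: C3-H1 and C6-S7 form, and O1-H1 breaks. As drawn, from left to right, this step is a syn addition of a sulfenic acid to an alkyne over five centres, giving the vinyl sulfoxide. Read from the structures, H1 leaves O1 of the sulfenic acid and ends on C3, the alkyne carbon that bears the methyl group. S7 binds C6, the terminal alkyne carbon, which keeps its own hydrogen. The sulfur atom also keeps O1 and the carbon with the two methoxy groups. Three questions stay open. How high is the saddle point between these structures? From which starting point is that height counted? How far does the number move with the level of theory and with the medium around the molecules?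

Unless something else is named, an energy here is an electronic energy at ωB97M-V/def2-TZVP on geometries from B3LYP-D3(BJ)/def2-SVP in the gas phase, and a barrier is counted from the separated molecules. The calculation assigns the step a 16.8 kcal/mol barrier in electronic energy above the separated molecules at ωB97M-V/def2-TZVP//B3LYP-D3(BJ)/def2-SVP in the gas phase. Seen from the complex that the two molecules form, the saddle point carries a 22.9 kcal/mol barrier in electronic energy above the complex of the two partners at ωB97M-V/def2-TZVP//B3LYP-D3(BJ)/def2-SVP in the gas phase. How far apart do the two zeros lie? Counted from the complex of the two partners the barrier in electronic energy at B3LYP-D3(BJ)/def2-SVP in the gas phase is 8.6 kcal/mol higher than counted from the separated molecules. Keep basis-set superposition in mind: with a double-zeta basis, partners that sit close use each other's basis functions, so the complex and the saddle point both come out a few kcal/mol too low relative to the separated molecules. The next question concerns the method applied to the structures.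

What do other levels give on the same geometries? On the geometries optimised at B3LYP-D3(BJ)/def2-SVP, the saddle point's and those of the minima on both sides, the barrier in electronic energy above the separated molecules in the gas phase comes to 11.6 kcal/mol at B3LYP-D3(BJ)/def2-SVP, 12.7 kcal/mol at B3LYP-D3(BJ)/def2-TZVP, 9.1 kcal/mol at PBE0-D3(BJ)/def2-TZVP and 16.8 kcal/mol at ωB97M-V/def2-TZVP. Set against the geometry's own level, going from B3LYP-D3(BJ)/def2-SVP to B3LYP-D3(BJ)/def2-TZVP//B3LYP-D3(BJ)/def2-SVP, in electronic energy in the gas phase, raises the barrier, counted from the separated molecules, by 1.1 kcal/mol. In the same comparison, going from B3LYP-D3(BJ)/def2-SVP to PBE0-D3(BJ)/def2-TZVP//B3LYP-D3(BJ)/def2-SVP, in electronic energy in the gas phase, lowers the barrier, counted from the separated molecules, by 2.5 kcal/mol.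

Does a surrounding continuum move the barrier as well? Going from the gas phase to a conductor-like polarizable continuum model of acetonitrile at B3LYP-D3(BJ)/def2-SVP, in electronic energy, raises the barrier, counted from the separated molecules, by 2.8 kcal/mol, and going from the gas phase to the SMD (solvation model based on density) continuum model of acetonitrile at B3LYP-D3(BJ)/def2-SVP, in electronic energy, raises the barrier, counted from the separated molecules, by 2.8 kcal/mol. The two models of the second solvent come next. Going from the gas phase to a conductor-like polarizable continuum model of toluene at B3LYP-D3(BJ)/def2-SVP, in electronic energy, raises the barrier, counted from the separated molecules, by 1.6 kcal/mol, and going from the gas phase to the SMD (solvation model based on density) continuum model of toluene at B3LYP-D3(BJ)/def2-SVP, in electronic energy, raises the barrier, counted from the separated molecules, by 1.5 kcal/mol.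

Where does the step lead, once the former H1 sits on C3 and S7 on C6? The path has a reaction energy in electronic energy between the minima at the two ends of the path at B3LYP-D3(BJ)/def2-SVP in the gas phase that comes to -15.8 kcal/mol. The step shows a reaction energy in electronic energy between the minima at the two ends of the path at ωB97M-V/def2-TZVP//B3LYP-D3(BJ)/def2-SVP in the gas phase that comes to -22.4 kcal/mol.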